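Look at the drawing before any number. The methoxy reaction is `C/[N:9]=[N+:2](\C)[N-:1]C(=O)C(F)F.CO[C:7]#[CH:3]>>CO[C:7]1=[CH:3][N:1](C(=O)C(F)F)[N:2](C)[N:9]1C`, and the methyl reaction is `C/[N:9]=[N+:2](\C)[N-:1]C(=O)C(F)F.C[C:7]#[CH:3]>>C[N:9]1[N:2](C)[N:1](C(=O)C(F)F)[CH:3]=[C:7]1C`. In both, the three-nitrogen partner `C/[N:9]=[N+:2](\C)[N-:1]C(=O)C(F)F` has a difluoroacetyl group on N1 and a methyl group on each of N2 and N9. The alkyne carbon C3 carries a hydrogen. C7 carries the group that varies: a methoxy group in `[CH:3]#[C:7]OC`, a methyl group in `[CH:3]#[C:7]C`. Two bonds form, N9-C7 and N1-C3, and they close a five-membered ring of C7, C3, N1, N2 and N9. N9-N2 drops to a single bond in that ring, and C7-C3 goes from triple to double. The one change stands directly on C7, an atom that takes a new bond.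

The forecaster reasoned that the difluoroacetyl group would make the three-nitrogen partner a good acceptor. It pictured the alkyne as the donor, with the barrier following how high its filled orbital would sit. It expected a methoxy group on C7 to raise that orbital and to push density onto C3. The forecaster argued that C3 would then be well matched to the acylated N1. It thought a methyl group would be a weak donor and would leave the alkyne a less willing partner. The forecaster concluded that the methoxy alkyne would have the lower barrier, and it guessed the size of the gap as well.

What follows is electronic energy at ωB97M-V/def2-TZVP on geometries from B3LYP-D3(BJ)/def2-SVP in the gas phase wherever nothing else is named, with each barrier counted from the separated molecules. The blind forecast that the methoxy member would have the lower barrier holds: the barrier in electronic energy above the separated molecules at ωB97M-V/def2-TZVP//B3LYP-D3(BJ)/def2-SVP in the gas phase for the methyl member, 13.9 kcal/mol, is higher than that for the methoxy member, 10.7 kcal/mol. On the size of the gap, the blind forecast of 3.0 kcal/mol for the gap by which the methoxy member would lie below the other, both barriers taken in electronic energy above the separated molecules at ωB97M-V/def2-TZVP//B3LYP-D3(BJ)/def2-SVP in the gas phase, came out 0.2 kcal/mol too small, which counts as a hit. With methoxy in place of methyl on C7, the barrier in electronic energy above the separated molecules at ωB97M-V/def2-TZVP//B3LYP-D3(BJ)/def2-SVP in the gas phase of the methoxy member lies 3.2 kcal/mol below that of the methyl member. For a second reading of the same pair, the barrier in electronic energy above the separated molecules at B3LYP-D3(BJ)/def2-SVP in the gas phase for the methoxy member, 4.5 kcal/mol, is lower than that for the methyl member, 7.6 kcal/mol.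

Now the two transition states. By bond order is meant the Wiberg bond order in the IAO basis, by charge the IAO charge, at B3LYP-D3(BJ)/def2-SVP. Take the two forming bonds, N9-C7 and N1-C3, member by member. N9-C7 and N1-C3 are about equally far along at the transition state of the methoxy member, and N1-C3 and N9-C7 are about equally far along at the transition state of the methyl member. Across the pair, the two members are about the same in the mean share of their change in bond order that the two forming bonds have made, the charge on N9 and the charge on N1, all at the transition state. As for the place on the path, the transition state is early in both members. On how evenly the bonds change, the synchronicity at the transition state of the methyl member, 0.97, is larger than that at the transition state of the methoxy member, 0.91. The step ends at the five-membered ring, and the reaction energy in electronic energy between the separate, relaxed molecules of the two sides at ωB97M-V/def2-TZVP//B3LYP-D3(BJ)/def2-SVP in the gas phase for the methoxy member, -72.8 kcal/mol, is lower than that for the methyl member, -59.0 kcal/mol.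

That leaves the two alkyne carbons. At C7, the carbon with the varied group on it, the charge on C7 at the transition state of the methoxy member, 0.15 e, is more positive than that at the transition state of the methyl member, -0.02 e. At C3, the carbon with the hydrogen, the charge on C3 at the transition state of the methyl member, -0.19 e, is more positive than that at the transition state of the methoxy member, -0.30 e.

Does the charge on C3 at the transition state go along with the barrier here?

In this pair the lower barrier in electronic energy above the separated molecules at ωB97M-V/def2-TZVP//B3LYP-D3(BJ)/def2-SVP in the gas phase goes with the more negative charge on C3 at the transition state.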